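`O=C1CC[N+:9](=[CH2:5])[N-:4]1.CC(C)(C)[C:7]#[CH:2]>>CC(C)(C)[C:7]1=[CH:2][CH2:5][N:9]2CCC(=O)[N:4]21`

`O=C1CC[N+:9](=[CH2:5])[N-:4]1.C[Si](C)(C)[C:7]#[CH:2]>>C[Si](C)(C)[C:7]1=[CH:2][CH2:5][N:9]2CCC(=O)[N:4]21`

The two reactions shown share their class: either one, taken from left to right as drawn, is a 1,3-dipolar cycloaddition of an azomethine imine to an alkyne.

The single change between the two reactions is the group on C7: a tert-butyl group in the tert-butyl member, a trimethylsilyl group in the trimethylsilyl member. The left-hand side of each reaction holds two molecules. One, the same in both members, is a five-membered ring of two adjacent nitrogens, one carbonyl carbon and two methylene carbons. In it, N9 bears a positive formal charge and a double bond to the exocyclic carbon C5, while N4 bears a negative formal charge and is bonded to the carbonyl carbon. The other molecule is a terminal alkyne with a triple bond between C2 and C7; C2 carries the hydrogen, and C7 carries the changed group. The right-hand side holds one molecule, made of two fused five-membered rings that share a nitrogen-nitrogen bond. Two bonds form in both members, C5-C2 and N4-C7. C5-N9 drops to a single bond, C2-C7 drops to a double bond, and both formal charges are gone. On each side the changed group stands directly on C7, an atom whose bonds change.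

Lower means more negative or less positive, and a lower member is named only where the two differ by more than 1.0 kcal/mol; a reaction energy is, for both members, the difference between the separate, relaxed molecules of the two sides, left-hand side subtracted from right-hand side; the same structures, those optimised in the gas phase, are used in both media; the level B3LYP-D3(BJ)/def2-SVP and electronic energy are common to the four reaction energies.

The tert-butyl member's reaction energy in the gas phase amounts to -62.5 kcal/mol, the trimethylsilyl member's to -59.4 kcal/mol: a difference of 3.1 kcal/mol, and the tert-butyl member lies lower.

The reaction energies in a conductor-like polarizable continuum model of toluene are -57.4 kcal/mol (the tert-butyl member) and -54.1 kcal/mol (the trimethylsilyl member): the tert-butyl member is lower in reaction energy by 3.3 kcal/mol.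

The difference, the trimethylsilyl member's reaction energy less the tert-butyl member's, is itself a reaction energy: that of a formal exchange, the trimethylsilyl member's reaction run forwards and the tert-butyl member's run backwards.

Putting the conductor-like model of toluene in place of the gas phase shifts the tert-butyl member's reaction energy by +5.1 kcal/mol and the trimethylsilyl member's by +5.3 kcal/mol; with its sign, the difference is +3.1 kcal/mol before and +3.3 kcal/mol after the change, 0.2 kcal/mol apart.

For 263 counted pairs from 257 reactions of the class, signs aside, the median is 3.1 kcal/mol for a reaction energy's shift and 0.3 kcal/mol for a difference's change, and 0.7 kcal/mol bounds the change in eight pairs out of ten; of 197 pairs with a lower member in the gas phase, that member is still the lower in the conductor-like model of toluene in 191, the other one in none, and the call is too close in 6; this pair was itself counted for the class.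

If a pair is a new one of this class, estimate the difference in the conductor-like model of toluene by the one in the gas phase; eight times out of ten the two lie within 0.7 kcal/mol; the ranking is kept in 191 of 197 ranked pairs; single reaction energies are shifted at least twice as much, 3.1 kcal/mol against 0.3 kcal/mol in the median; what is measured is the change of medium, not the error of the continuum model.

In this pair the difference changes by 0.2 kcal/mol, within the rule's 0.7 kcal/mol; the tert-butyl member stays the lower member, in the gas phase and in the conductor-like model of toluene.

How often such an estimate holds was counted on some computed cases of the class; for further cases it may hold less often.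

B3LYP-D3(BJ)/def2-SVP puts the gas-phase reaction energies too low: on the same geometries ωB97M-V/def2-TZVP gives -59.5 kcal/mol for the tert-butyl member and -55.2 kcal/mol for the trimethylsilyl member.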